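What has to be known before any number can be trusted? Begin with the reaction as drawn: `O=C(CCc1ccncc1)N1C[C@H](O)[C@@H]([OH:9])C1.CC(C)[C:5](=O)[n+:4]1ccc(N2CCCC2)cc1.CC(C)C(=O)[O-:3]>>CC(C)[C:5](=O)[O:9][C@H]1CN(C(=O)CCc2ccncc2)C[C@@H]1O.CC(C)C(=O)[OH:3].c1c[n:4]ccc1N1CCCC1`.

The forecaster thought the isobutyryl pyrrolidinopyridinium a very strong electrophile. The change drawn is an acyl transfer from an acyl pyridinium ion to an alcohol, with a carboxylate taking the proton.

What can be read off the drawing? C5 carries the carbonyl oxygen and the isopropyl group, and it is bonded to the ring nitrogen N4, which bears a formal positive charge. O9 is a hydroxyl oxygen on the ring of the substrate, with H9 on it. O3 belongs to the isobutyrate, which bears a formal negative charge. Between reactants and products, O9-C5 and H9-O3 form, while C5-N4 and O9-H9 break.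

How high should the barrier be? The forecaster pictured the reactants in the gas phase as a tight ion pair. Electrostatics should stabilise that contact strongly and make the reactant minimum deep. The forecaster reasoned that neutralising the charges should offset part of this cost. The pyrrolidino group was thought to soften the electrophile somewhat by pushing electron density into the ring. The isopropyl group and the secondary ring alcohol should each get in the way somewhat. The carboxylate would also have to stay near the hydroxyl group and give up some ion pair stabilisation.

And what should the transition state look like? The forecaster argued that an oxonium-like adduct would be unfavourable. The proton should be moving substantially toward O3 as the new bond forms. The forecaster reasoned that the strongly basic carboxylate in the gas phase would favour this early shift. O9-H9 should be stretched beyond a normal hydroxyl bond. The proton should not yet be fully transferred. O9-C5 should remain clearly longer than the single bond of a final ester, since C5 should be only partly pyramidalised and the leaving group should remain attached.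

Now the calculation. Behind geometries and energies stands OrbMol v2, which is a neural network potential. The potential approximates ωB97M-V with def2-TZVPD. A small network taught on like steps at the potential's target DFT level adjusted the electronic energies and left the geometries unchanged. The zero is the reactant-side minimum, with gas-phase electronic energy; at the start of the path the molecules lie together as a single complex.

How large is the barrier? The computation finds an activation barrier of 11.6 kcal/mol, and the blind forecast of 11.0 kcal/mol for the barrier was 0.6 kcal/mol too low. The start is one located arrangement of the partners, in one conformer, which need not be the lowest.

What energy separates the two sides of the step? Next comes an energy change of -10.1 kcal/mol between the two end minima, the products staying together as one complex.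

What does the transition state itself contain? The Wiberg bond orders were computed with GFN2-xTB.

Take the new ester bond. The product structure has O9-C5 at 1.36 Å at the end of the path. The optimised transition state has O9-C5 at 1.93 Å. The guess of 1.78 Å for O9-C5 proved 0.15 Å too short. Its bonding there amounts to an O9-C5 bond order of 0.34.

Where does the proton stand with respect to O3? The product acid shows H9-O3 measuring 0.98 Å at the product end of the path. The transition state shows H9-O3 of length 1.17 Å at the saddle point, together with an H9-O3 bond order of 0.48.

What of the bond to the pyridine nitrogen? The reactant has a C5-N4 distance of 1.47 Å at the start of the path. In the computed transition state there is a C5-N4 distance of 1.53 Å at the saddle point, and beside it stands a C5-N4 bond order of 0.83.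

That leaves the hydroxyl bond of the substrate. Its bonding at the transition state comes to an O9-H9 bond order of 0.35. The reactant has an O9-H9 distance of 1.00 Å at the reactant end. The saddle point has O9-H9 measuring 1.24 Å at the saddle point; the forecast of 1.18 Å for O9-H9 was 0.06 Å too short. Electronic energies include no zero-point energy, and a hydrogen moves in this step. The path ends with the pyridine off the carbon, and a shallow adduct in between cannot be ruled out at the reference level.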